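`Fc1ccc([C:3]#[N+:2][O-:6])cc1.CS[CH:8]=[CH2:9]`

Bonds to be made: C3-C8 forms and O6-C9 forms. Nothing is marked as breaking. The partners are `Fc1ccc([C:3]#[N+:2][O-:6])cc1`, where C3, N2 and O6 sit in a row with a formal plus on N2 and a formal minus on O6, and `CS[CH:8]=[CH2:9]`, whose C8 carries the methylthio group while C9 is the plain methylene end.

C3-N2 is drawn triple in the starting material and drops to a double bond in the adduct. C8-C9 is drawn double and drops to a single bond. Joining C3 to C8 and O6 to C9 gives `CS[C@@H:8]1[C:3](c2ccc(F)cc2)=[N:2][O:6][CH2:9]1`, a five-membered ring as drawn, with the fluorophenyl group still on C3 and the sulfur substituent on the neighbouring C8. At the saddle point the reacting atoms C3, N2, O6, C9 and C8 form a ring of five atoms.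

Note to self on how the numbers were made: saddle point and minima were optimised at B3LYP-D3(BJ)/def2-SVP in the gas phase, and the other levels are single points on those structures.

Questions to carry along. How high is the barrier at the geometry's own level? What do the other two levels give for the same saddle point? What does the dispersion term do, and what does the change of basis set do?

Convention before any energy: unless something else is named, an energy here is an electronic energy at B3LYP-D3(BJ)/def2-SVP in the gas phase, and a barrier is counted from the separated molecules.

Barriers, all three levels in a row: with the saddle point and the minima on both sides kept as optimised at B3LYP-D3(BJ)/def2-SVP, the barrier in electronic energy above the separated molecules in the gas phase comes to 10.9 kcal/mol at B3LYP-D3(BJ)/def2-SVP, 20.9 kcal/mol at B3LYP/def2-SVP and 13.7 kcal/mol at B3LYP-D3(BJ)/def2-TZVP.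

Reaction energies next. The geometry's own level yields a reaction energy in electronic energy between the separate, relaxed molecules of the two sides at B3LYP-D3(BJ)/def2-SVP in the gas phase that comes to -45.1 kcal/mol. Leaving the dispersion term out, I get a reaction energy in electronic energy between the separate, relaxed molecules of the two sides at B3LYP/def2-SVP//B3LYP-D3(BJ)/def2-SVP in the gas phase that comes to -35.9 kcal/mol. The third level has a reaction energy in electronic energy between the separate, relaxed molecules of the two sides at B3LYP-D3(BJ)/def2-TZVP//B3LYP-D3(BJ)/def2-SVP in the gas phase that comes to -39.5 kcal/mol.

Now the shifts. For the dispersion term: at B3LYP-D3(BJ)/def2-SVP, in electronic energy, the D3(BJ) dispersion term lowers the barrier, counted from the separated molecules, by 10.0 kcal/mol. For the basis set: going from B3LYP-D3(BJ)/def2-SVP to B3LYP-D3(BJ)/def2-TZVP//B3LYP-D3(BJ)/def2-SVP, in electronic energy in the gas phase, raises the barrier, counted from the separated molecules, by 2.9 kcal/mol. Outside that comparison, for steps of this kind the more reliable ωB97M-V/def2-TZVP puts the reaction energy about 12 kcal/mol lower than B3LYP-D3(BJ)/def2-TZVP does, which would make it about -52 kcal/mol for this step. ωB97M-V/def2-TZVP also gives this step a barrier of 15.1 kcal/mol, though it may overshoot there.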